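`CC(C)/[CH:9]=[S+:6]/[O-:5].C[C:2](C)=[CH:1]C=O`

We have to make C9-C1 and O5-C2 in this reaction as drawn: `CC(C)/[CH:9]=[S+:6]/[O-:5].C[C:2](C)=[CH:1]C=O>>CC(C)[C@@H:9]1[S:6][O:5][C:2](C)(C)[C@H:1]1C=O`. On the board, C9-S6 drops to a single bond and C1-C2 drops to a single bond. S6-O5 is drawn single on both sides, with formal charges on S6 and O5 on the left and none on the right. The new ring runs through C9, S6, O5, C2 and C1: five atoms. As drawn, from left to right, this step is a 1,3-dipolar cycloaddition of a sulfine (a thiocarbonyl oxide) to an alkene. The transition state in front of us is exo, with the aldehyde's carbonyl group s-trans to the reacting C1-C2 double bond.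

Now let us ask how high this saddle point stands. And what becomes of that height as we pass from one kind of energy to the next? We need a convention for the start: energies are given in electronic energy at ωB97M-V/def2-TZVP//B3LYP-D3(BJ)/def2-SVP in the gas phase, unless something else is named, and a barrier is counted from the separated molecules. The calculation gives a 13.8 kcal/mol barrier in electronic energy above the separated molecules at ωB97M-V/def2-TZVP//B3LYP-D3(BJ)/def2-SVP in the gas phase.

Our next rung is vibration. Zero-point energy is the vibrational energy that a molecule keeps even at absolute zero. Going from electronic energy to electronic energy with zero-point energy at B3LYP-D3(BJ)/def2-SVP in the gas phase raises the barrier, counted from the separated molecules, by 1.4 kcal/mol. We write beside it a 15.2 kcal/mol barrier in electronic energy with zero-point energy above the separated molecules at ωB97M-V/def2-TZVP//B3LYP-D3(BJ)/def2-SVP in the gas phase.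

What does enthalpy do to the picture? Going from electronic energy to enthalpy at B3LYP-D3(BJ)/def2-SVP in the gas phase moves the barrier, counted from the separated molecules, by 0.7 kcal/mol, which counts as about the same. Our board now carries a 14.5 kcal/mol barrier in enthalpy above the separated molecules at ωB97M-V/def2-TZVP//B3LYP-D3(BJ)/def2-SVP in the gas phase.

And when we pass to free energy? Going from electronic energy to free energy (harmonic, 1 atm) at B3LYP-D3(BJ)/def2-SVP in the gas phase raises the barrier, counted from the separated molecules, by 15.3 kcal/mol. The same saddle point now stands at a 29.1 kcal/mol barrier in free energy (harmonic, 1 atm) above the separated molecules at ωB97M-V/def2-TZVP//B3LYP-D3(BJ)/def2-SVP in the gas phase.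

Let us turn to the treatment of the low modes. Going from electronic energy to free energy (low modes after Grimme, 1 atm) at B3LYP-D3(BJ)/def2-SVP in the gas phase raises the barrier, counted from the separated molecules, by 15.8 kcal/mol. In the calculation this comes to a 29.6 kcal/mol barrier in free energy (low modes after Grimme, 1 atm) above the separated molecules at ωB97M-V/def2-TZVP//B3LYP-D3(BJ)/def2-SVP in the gas phase.

That leaves the standard state, and we take it for both treatments of the low modes. Going from electronic energy to free energy (harmonic, 1 M) at B3LYP-D3(BJ)/def2-SVP in the gas phase raises the barrier, counted from the separated molecules, by 13.4 kcal/mol. We note a 27.2 kcal/mol barrier in free energy (harmonic, 1 M) above the separated molecules at ωB97M-V/def2-TZVP//B3LYP-D3(BJ)/def2-SVP in the gas phase. Going from electronic energy to free energy (low modes after Grimme, 1 M) at B3LYP-D3(BJ)/def2-SVP in the gas phase raises the barrier, counted from the separated molecules, by 13.9 kcal/mol. Our final entry for the climb is a 27.7 kcal/mol barrier in free energy (low modes after Grimme, 1 M) above the separated molecules at ωB97M-V/def2-TZVP//B3LYP-D3(BJ)/def2-SVP in the gas phase.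

Where does the step lead, once the ring is closed? The path shows a reaction energy of -28.0 kcal/mol in electronic energy between the minima at the two ends of the path at B3LYP-D3(BJ)/def2-SVP in the gas phase. The calculation finds a reaction energy of -25.7 kcal/mol in electronic energy between the minima at the two ends of the path at ωB97M-V/def2-TZVP//B3LYP-D3(BJ)/def2-SVP in the gas phase.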